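`O=[C:3]=[CH:4]F.CC(C)(C)OC[CH:7]=[O:5]>>CC(C)(C)OC[C@H:7]1[C@H:4](F)[C:3](=O)[O:5]1`

`O=[C:3]=[CH:4]Cl.CC(C)(C)OC[CH:7]=[O:5]>>CC(C)(C)OC[C@H:7]1[C@H:4](Cl)[C:3](=O)[O:5]1`

The two reactions drawn here belong to one class: read from left to right, each is a [2+2] cycloaddition of a ketene with a carbonyl compound to a beta-lactone.

One atom is all that changes between the two drawings: C4 of the ketene carries fluorine in the fluoro member and chlorine in the chloro member. In each ketene, C3 stands in the middle, double-bonded to its own oxygen on one side and to C4 on the other, and C4 also holds one hydrogen. The partner in both members is one aldehyde: C7 is double-bonded to O5 and carries a hydrogen and a methylene group, and that methylene leads through an ether oxygen to a tert-butyl group. Two bonds form in both members, C4-C7 and C3-O5. C4-C3 drops to a single bond, and C7-O5 drops to a single bond. No atom leaves either reaction. The halogen stands directly on a reacting atom: C4 is one end of the new C4-C7 bond. The ether oxygen lies two bonds from C7. Each product is a four-membered ring with one oxygen in it. In that ring, C3 is the lactone carbonyl carbon, joined to O5 and C4; C4 bears the halogen and one hydrogen; C7 bears one hydrogen and the ether side chain. Each product is drawn as a single stereoisomer, with stereocentres at C4 and C7.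

The two barriers have one kind of zero: the separated molecules; no structure is optimised anew in the solvent model: the geometries are the gas-phase ones; all barriers here are electronic energies from one level, B3LYP-D3(BJ)/def2-SVP; at 1.0 kcal/mol or less a gap counts as too close to call.

In the gas phase the calculation gives 7.3 kcal/mol for the fluoro member and 11.6 kcal/mol for the chloro member: the two lie 4.3 kcal/mol apart, and the fluoro member has the lower barrier.

In a conductor-like polarizable continuum model of acetonitrile one finds a barrier of 6.5 kcal/mol for the fluoro member and of 11.4 kcal/mol for the chloro member; the gap is 4.9 kcal/mol, and the lower barrier is the fluoro member's.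

Between the gas phase and the conductor-like model of acetonitrile the two barriers move by -0.8 kcal/mol (the fluoro member) and -0.2 kcal/mol (the chloro member); the chloro member's barrier less the fluoro member's makes a gap of +4.3 kcal/mol before the change and of +4.9 kcal/mol after, a move of 0.6 kcal/mol.

For the 455 pairs counted in this class, which 355 reactions make up, 0.9 kcal/mol is the median size of a barrier's move and 0.7 kcal/mol that of a gap's; eight of ten gaps move by 1.5 kcal/mol or less; the order that is called in the gas phase, in 332 pairs, stands in the conductor-like model of acetonitrile in 306, is turned round in 5 and is too close to call in 21; this pair is one of those counted.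

With a further pair of the class in view, the gap in the conductor-like model of acetonitrile is usually found within 1.5 kcal/mol of the gap in the gas phase; a barrier by itself moves by 0.9 kcal/mol in the median, more than a gap (0.7 kcal/mol) but less than twice as far; what is counted is how the change of medium carries through a pair, not the error of the continuum model.

For this pair the gap's move is 0.6 kcal/mol: within the 1.5 kcal/mol of eight in ten; and the order stands: the lower barrier is the fluoro member's in the gas phase and in the conductor-like model of acetonitrile.

How often such an estimate holds was counted on some computed cases of the class; for further cases it may hold less often.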